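I read the drawing: `CC[C:8](=O)[O:2]/[C:1](C)=[N:5]/c1ccc(Cl)cc1>>CC[C:8](=O)[N:5](c1ccc(Cl)cc1)[C:1](C)=[O:2]`. On the left, C1 carries a methyl group, O2 and a double bond to N5. N5 carries the para-chlorophenyl ring. O2 links C1 to C8, and C8 is the carbonyl carbon of a propanoyl group. On the right, the propanoyl group sits on N5. N5 now has three carbon neighbours: C1, C8 and a ring carbon. O2 stays on C1 as a carbonyl oxygen.

As drawn, from left to right, this step is a Mumm rearrangement.

I list the changes before anything else. N5-C8 forms. O2-C8 breaks. C1-O2 rises to a double bond. C1-N5 drops to a single bond. I commit to that list and go on.

What would one expect from the structures alone? The forecaster reasoned that the lone pair on N5 would attack C8. It thought N5 would be a moderately weak nucleophile. It thought the para chlorine would pull electron density further away. The forecaster expected conjugation of that lone pair to raise the price of attack. The forecaster pictured a cyclic arrangement at C8 and expected it to add to the cost. It expected a barrier that an uncatalyzed step could still cross. The forecaster reasoned that a carbon-oxygen double bond would replace a carbon-nitrogen double bond. It thought two carbonyls sharing one nitrogen would be much more stable than the starting arrangement. It expected a clearly exothermic reaction.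

Now I need energies, and I fix the ground rules: the setting, unless another is named: electronic energy, ωB97M-V/def2-TZVP//B3LYP-D3(BJ)/def2-SVP, the gas phase, with a barrier measured from the reactant at its lowest located minimum.

How high is the saddle point? The calculation finds a 19.9 kcal/mol barrier at ωB97M-V/def2-TZVP//B3LYP-D3(BJ)/def2-SVP in the gas phase, in electronic energy, above the reactant at its lowest located minimum. On the height of the climb, the blind forecast of 30.0 kcal/mol for the barrier in electronic energy above the reactant at its lowest located minimum at ωB97M-V/def2-TZVP//B3LYP-D3(BJ)/def2-SVP in the gas phase came out 10.1 kcal/mol too high.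

I go through the kinds of energy one at a time. Zero-point energy comes in, and I write a 19.4 kcal/mol barrier at ωB97M-V/def2-TZVP//B3LYP-D3(BJ)/def2-SVP in the gas phase, in electronic energy with zero-point energy, above the reactant at its lowest located minimum.

The enthalpy of activation is the enthalpy difference between the saddle point and the reactant: electronic energy, zero-point energy, thermal energy and the pressure-volume term. For this step I note a 19.0 kcal/mol barrier at ωB97M-V/def2-TZVP//B3LYP-D3(BJ)/def2-SVP in the gas phase, in enthalpy, above the reactant at its lowest located minimum. For comparison, at B3LYP-D3(BJ)/def2-SVP in the gas phase, enthalpy in place of electronic energy moves the barrier, counted from the reactant at its lowest located minimum, by 0.9 kcal/mol: the two values count as about the same.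

The harmonic treatment yields a 20.7 kcal/mol barrier at ωB97M-V/def2-TZVP//B3LYP-D3(BJ)/def2-SVP in the gas phase, in free energy (harmonic, 1 atm), above the reactant at its lowest located minimum. Changing the standard state, I have a 20.7 kcal/mol barrier at ωB97M-V/def2-TZVP//B3LYP-D3(BJ)/def2-SVP in the gas phase, in free energy (harmonic, 1 M), above the reactant at its lowest located minimum. Then I treat the low modes after Grimme, and I get a 20.0 kcal/mol barrier at ωB97M-V/def2-TZVP//B3LYP-D3(BJ)/def2-SVP in the gas phase, in free energy (low modes after Grimme, 1 atm), above the reactant at its lowest located minimum. With the molar standard state as well, I settle on a 20.0 kcal/mol barrier at ωB97M-V/def2-TZVP//B3LYP-D3(BJ)/def2-SVP in the gas phase, in free energy (low modes after Grimme, 1 M), above the reactant at its lowest located minimum.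

That leaves the place where the step leads.

I write down a reaction energy of -15.2 kcal/mol at B3LYP-D3(BJ)/def2-SVP in the gas phase, in electronic energy, between the minima at the two ends of the path.

I keep a reaction energy of -13.4 kcal/mol at ωB97M-V/def2-TZVP//B3LYP-D3(BJ)/def2-SVP in the gas phase, in electronic energy, between the minima at the two ends of the path.

I also count a reaction energy of -11.8 kcal/mol at ωB97M-V/def2-TZVP//B3LYP-D3(BJ)/def2-SVP in the gas phase, in electronic energy, between the reactant and the product, each at its lowest located minimum.

The blind forecast of -18.0 kcal/mol for the reaction energy in electronic energy between the reactant and the product, each at its lowest located minimum at ωB97M-V/def2-TZVP//B3LYP-D3(BJ)/def2-SVP in the gas phase came out 6.2 kcal/mol too low.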